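Which bonds change in the step `[H]/N=[C:4](/[O:2]O)[CH:8]=[CH2:6]>>[H]/N=[C:4]1\[CH2:6][CH:8]1[O:2]O`, and where does its barrier at two levels of theory stand among those of its class? What changes in this step is this: a carbon-carbon bond forms, a carbon-oxygen bond forms, a carbon-oxygen bond breaks and a carbon-carbon double bond becomes a single bond; the class of this step holds steps that start from one molecule, taken from a public data set and computed anew, that share one pattern of such changes with it. For the class it counts which bonds change and which of them share an atom, nothing else in the molecule; no member has more than 10 non-hydrogen atoms. C4-C6 and C8-O2 have to be made, C4-O2 has to be broken, and C8-C6 drops to a single bond. The reactant is one open-chain molecule centred on C4, which carries three groups. An imine nitrogen is double-bonded to C4 and bears one hydrogen. A hydroperoxy group is attached to C4 through O2, and the oxygen next to O2 carries the hydrogen of that group. A vinyl group is attached to C4 through C8, which bears one hydrogen and is double-bonded to C6, the methylene end. C4 and C6 are both bonded to C8, and C8 and O2 are both bonded to C4, so each new bond joins two atoms that share a neighbour in the reactant. At the saddle point the reacting atoms C4, O2, C8 and C6 form a ring of four atoms. The product holds a new three-membered carbon ring of C4, C6 and C8. In that ring C4 bears the imine double bond outside the ring, C6 is a methylene carbon, and C8 bears one hydrogen and the hydroperoxy group. Electronic energies in the gas phase, barriers from the minimum at the reactant end of the path; both levels on geometries from B3LYP-D3(BJ)/def2-SVP. This step's barrier reads 78.2 kcal/mol at B3LYP/def2-SVP and 78.7 kcal/mol at B3LYP-D3(BJ)/def2-SVP, a move by +0.5 kcal/mol. Eight of ten of the 125 steps of its class computed alike show a move between -1.5 kcal/mol and +0.1 kcal/mol, with a median of -0.6 kcal/mol: this step lies over the upper end of that span. The class's median move, -0.6 kcal/mol, is smaller than the allowance, so it is the allowance that counts; for a next step of this class computed alike, add the class's median to its barrier at B3LYP/def2-SVP and allow 0.9 kcal/mol either way for the barrier at B3LYP-D3(BJ)/def2-SVP: eight of ten or more of the counted steps lay inside. This step's own two misses: 0.5 kcal/mol with nothing added, 1.1 kcal/mol with the median added (77.6 kcal/mol against 78.7 kcal/mol); the second is outside the allowance; for this one step adding the median widens the miss. The 125 steps counted include this step.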